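`CC[C@H:8]1[CH2:2][C:4](C(F)(F)F)=[N:9]1>>CC/[CH:8]=[N:9]\[C:4](C(F)(F)F)=[CH2:2]`

`CO[C@@H:8]1[CH2:2][C:4](C(F)(F)F)=[N:9]1>>CO/[CH:8]=[N:9]\[C:4](C(F)(F)F)=[CH2:2]`

The pair shown is made of two reactions of a single class: from left to right as drawn, a four-electron ring opening of a 1-azetine each time.

The single change: the ethyl member has an ethyl group where the methoxy member has a methoxy group. Left-hand side, both members: a four-membered ring holding one nitrogen. Its atoms in sequence are C8, C2, C4 and N9; C4-N9 is the double bond, and the other three ring bonds are single. Right-hand side, both members: an open chain with C2 as a terminal methylene carbon at one end, then C4, N9 and C8. C2-C8 breaks, and that opens the ring. No bond joins a new pair of atoms. C2-C4 rises to a double bond, N9-C8 rises to a double bond, and C4-N9 drops to a single bond. Where the changed group sits: directly on C8, on both sides of each reaction, so on an atom whose bonds change. On the left-hand side C8 is the ring carbon bonded to C2 and N9; on the right-hand side C8 is the chain end, double-bonded to N9 and holding one hydrogen. The ethyl group is attached to C8 through carbon, the methoxy group through oxygen.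

Structures are not part of the comparison: reactants and products are the gas-phase ones in both media; which member has the lower, that is the more negative, reaction energy is said only for differences above 1.0 kcal/mol; one definition serves both members: right-hand side less left-hand side, taken between the reactant and the product, each at its lowest located minimum; what is compared throughout is the electronic reaction energy at B3LYP-D3(BJ)/def2-SVP.

The ethyl member has a reaction energy of -7.5 kcal/mol in the gas phase, the methoxy member one of -15.2 kcal/mol; the difference comes to 7.7 kcal/mol, and the lower value belongs to the methoxy member.

The ethyl member's reaction energy in a conductor-like polarizable continuum model of toluene amounts to -7.2 kcal/mol, the methoxy member's to -14.8 kcal/mol; the methoxy member's reaction energy is the lower of the two, by 7.6 kcal/mol.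

Run the methoxy member's reaction forwards and the ethyl member's backwards, on paper: the energy of that exchange is the methoxy member's reaction energy less the ethyl member's.

Between the gas phase and the conductor-like model of toluene the shifts in reaction energy are +0.3 kcal/mol for the ethyl member, +0.4 kcal/mol for the methoxy member; with its sign, the difference is -7.7 kcal/mol before and -7.6 kcal/mol after the change, 0.1 kcal/mol apart.

Within the class (313 counted pairs from 264 reactions), one reaction energy shifts by 0.5 kcal/mol and a pair's difference by 0.2 kcal/mol (median sizes); in eight pairs out of ten the difference changes by 0.5 kcal/mol at most; ranking is possible in the gas phase for 232 pairs: in the conductor-like model of toluene the ranking comes out the same in 225, opposite in none, too close to call in 7; this pair is part of that count.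

If the pair is a new one of this class, the difference in the conductor-like model of toluene can be put equal to the one in the gas phase, a rule that is off by 0.5 kcal/mol or less eight times out of ten; in 225 of the 232 ranked pairs the lower member stays the same; single reaction energies are shifted at least twice as much, 0.5 kcal/mol against 0.2 kcal/mol in the median; what is measured is the change of medium, not the error of the continuum model.

For this pair the rule is off by 0.1 kcal/mol, a miss within the 0.5 kcal/mol that covers eight pairs in ten; the methoxy member stays the lower member, in the gas phase and in the conductor-like model of toluene.

How often such an estimate holds was counted on some computed cases of the class; for further cases it may hold less often.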